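`CC(=O)/[CH:6]=[N+:9](/C)[O-:2].C1CC1[N:5]=[CH2:8]`

Two bonds have to be made in this step, C6-N5 and O2-C8, and the drawing marks none as broken outright. C6-N9 drops to a single bond, and N5-C8 drops to a single bond as well. The reaction as drawn is `CC(=O)/[CH:6]=[N+:9](/C)[O-:2].C1CC1[N:5]=[CH2:8]>>CC(=O)[C@@H:6]1[N:9](C)[O:2][CH2:8][N:5]1C1CC1`. As drawn, from left to right, this step is a 1,3-dipolar cycloaddition of a nitrone to an imine.

Take the left side one partner at a time. In `CC(=O)/[CH:6]=[N+:9](/C)[O-:2]`, C6 carries the acetyl group and one hydrogen, and it is double-bonded to N9. N9 also holds a methyl group and O2, and the drawing puts a formal plus charge on N9 and a formal minus charge on O2. In `C1CC1[N:5]=[CH2:8]`, N5 carries a cyclopropyl group and is double-bonded to C8, a methylene end with two hydrogens. So O2 has to find C8, and C6 has to find N5.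

The product `CC(=O)[C@@H:6]1[N:9](C)[O:2][CH2:8][N:5]1C1CC1` has a five-membered ring. Going round that ring, the atoms are C6, N9, O2, C8 and N5. C6 still holds the acetyl group, N9 the methyl group and N5 the cyclopropyl group.

In the calculation, the transition state is the exo form, its reacting atoms make a ring of five, and the carbonyl group on C6 is s-trans.

Now for the numbers. What follows is electronic energy at B3LYP-D3(BJ)/def2-SVP in the gas phase, with each barrier counted from the complex of the two partners, wherever nothing else is named. Likewise, by bond order is meant the Wiberg bond order in the IAO basis. Along the path the bonds change in one stage.

How far apart are C6 and N5 on the way up, and O2 and C8? 26% into the stretch of the path in which the bonds change, the electronic energy at B3LYP-D3(BJ)/def2-SVP in the gas phase stands at 13.5 kcal/mol above the complex of the two partners; C6-N5 is 2.41 Å long (bond order 0.11), O2-C8 is 2.25 Å long (0.15).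

Where does the transition state lie along this stretch? 58% of the stretch of the path in which the bonds change lies before the transition state.

How high does a chemist have to climb to get there? The calculation gives the step a barrier that comes to 22.2 kcal/mol in electronic energy above the complex of the two partners at B3LYP-D3(BJ)/def2-SVP in the gas phase. Right beside it stands a barrier that comes to 21.9 kcal/mol in electronic energy above the complex of the two partners at ωB97M-V/def2-TZVP//B3LYP-D3(BJ)/def2-SVP in the gas phase.

How far have the bond changes come at that pass? Judged by how far the bond changes have come at the transition state, 47% on average (under 40% early, over 60% late), the transition state is central; the per cent of the stretch says where it lies on the way, which is another measure.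

Beyond the transition state, C6-N5 and O2-C8 are the bonds to look at again. 76% into the stretch of the path in which the bonds change, the electronic energy at B3LYP-D3(BJ)/def2-SVP in the gas phase stands at 15.7 kcal/mol above the complex of the two partners; C6-N5 is 1.87 Å long (bond order 0.66), O2-C8 is 1.68 Å long (0.74). The path goes on beyond the point at 76% of that stretch: the energy there is still 24.1 kcal/mol above the minimum at the product end of the path. Overall the step shows a -8.4 kcal/mol reaction energy in electronic energy between the minima at the two ends of the path at B3LYP-D3(BJ)/def2-SVP in the gas phase.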